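`Br/[CH:6]=[CH:8]/[CH:7]=[CH2:1].c1coc(C[CH:5]=[O:9])c1`

Look at what sits on the reacting atoms. On one partner you have a four-carbon chain with a bromine on C6 at one end and only hydrogens on C1 at the other. On the other partner, the aldehyde carbon C5 carries a methylene group that links it to a furan ring, and O9 is the carbonyl oxygen. Here is the step as drawn: `Br/[CH:6]=[CH:8]/[CH:7]=[CH2:1].c1coc(C[CH:5]=[O:9])c1>>Br[C@H:6]1[CH:8]=[CH:7][CH2:1][C@@H:5](Cc2ccco2)[O:9]1`.

As drawn, from left to right, this step is a hetero-Diels-Alder reaction of a diene with a heterodienophile.

What has to happen? Two bonds form, C1-C5 and C6-O9, and the product carries a six-membered ring. C1-C7, C8-C6 and C5-O9 each drop to a single bond, and C7-C8 rises to a double bond.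

How hard should this be? The forecaster reasoned that the carbonyl group would be a poor partner compared with an activated alkene, and it expected a slow step. And the driving force? The forecaster argued that swapping a carbon-oxygen pi bond and a carbon-carbon pi bond for two sigma bonds would pay off, but it thought the gain would be smaller than in the all-carbon case. It reasoned that the strong carbonyl pi bond would be costly to give up, and it expected the electronegative neighbours to weaken the new bond at the halogenated carbon.

Now, how high is the barrier? Energies are given in electronic energy at ωB97M-V/def2-TZVP//B3LYP-D3(BJ)/def2-SVP in the gas phase and a barrier is counted from the separated molecules, unless something else is named. The calculation finds a 22.4 kcal/mol barrier at ωB97M-V/def2-TZVP//B3LYP-D3(BJ)/def2-SVP in the gas phase, in electronic energy, above the separated molecules. Concerning that height, the blind forecast of 27.0 kcal/mol for the barrier in electronic energy above the separated molecules at ωB97M-V/def2-TZVP//B3LYP-D3(BJ)/def2-SVP in the gas phase lies 4.6 kcal/mol over the calculated value.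

But you can quote this same saddle point in other kinds of energy. The first correction is zero-point energy, which leaves you with a 24.7 kcal/mol barrier at ωB97M-V/def2-TZVP//B3LYP-D3(BJ)/def2-SVP in the gas phase, in electronic energy with zero-point energy, above the separated molecules. Pass on to enthalpy and you have a 23.6 kcal/mol barrier at ωB97M-V/def2-TZVP//B3LYP-D3(BJ)/def2-SVP in the gas phase, in enthalpy, above the separated molecules.

What is the free energy of activation? It is the height that goes into a rate constant, with the thermal motion of the molecules counted in.

Its harmonic form comes to a 38.8 kcal/mol barrier at ωB97M-V/def2-TZVP//B3LYP-D3(BJ)/def2-SVP in the gas phase, in free energy (harmonic, 1 atm), above the separated molecules. Treat the low modes after Grimme and you get a 39.4 kcal/mol barrier at ωB97M-V/def2-TZVP//B3LYP-D3(BJ)/def2-SVP in the gas phase, in free energy (low modes after Grimme, 1 atm), above the separated molecules. Return to the harmonic form, change the standard state, and you arrive at a 36.9 kcal/mol barrier at ωB97M-V/def2-TZVP//B3LYP-D3(BJ)/def2-SVP in the gas phase, in free energy (harmonic, 1 M), above the separated molecules. Apply the Grimme treatment in that state and you have a 37.5 kcal/mol barrier at ωB97M-V/def2-TZVP//B3LYP-D3(BJ)/def2-SVP in the gas phase, in free energy (low modes after Grimme, 1 M), above the separated molecules.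

Where does the step lead? The path ends with a reaction energy of -25.9 kcal/mol at B3LYP-D3(BJ)/def2-SVP in the gas phase, in electronic energy, between the minima at the two ends of the path. The step has a reaction energy of -25.9 kcal/mol at ωB97M-V/def2-TZVP//B3LYP-D3(BJ)/def2-SVP in the gas phase, in electronic energy, between the minima at the two ends of the path. The two sides show a reaction energy of -32.9 kcal/mol at ωB97M-V/def2-TZVP//B3LYP-D3(BJ)/def2-SVP in the gas phase, in electronic energy, between the separate, relaxed molecules of the two sides. The blind forecast of -18.0 kcal/mol for the reaction energy in electronic energy between the separate, relaxed molecules of the two sides at ωB97M-V/def2-TZVP//B3LYP-D3(BJ)/def2-SVP in the gas phase lies 14.9 kcal/mol over the calculated value.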